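Which bonds have to be made and broken in `CC(C)C[N:8]([CH:3]=[O:6])[Si:7](C)(C)C>>CC(C)C/[N:8]=[CH:3]/[O:6][Si:7](C)(C)C`?

The step drawn here, read from left to right, is a 1,3-shift of a silyl group from nitrogen to oxygen.

Si7-O6 has to form and Si7-N8 has to break. Those two are the only connections between atoms that differ between the two drawings. Two further bonds keep their atoms and change in order: N8-C3 rises to a double bond, and C3-O6 drops to a single bond.

Now take the molecules one at a time. The reactant is a formamide with no hydrogen on its nitrogen. N8 carries three groups: the isobutyl group through its methylene carbon, the trimethylsilyl group through Si7, and the formyl group through C3. C3 bears one hydrogen and is double-bonded to O6, and O6 is bonded to nothing else. N8 and O6 are linked through C3, and Si7 is bonded to N8 alone among the reacting atoms, so the silicon and the oxygen start out unconnected, with N8 and C3 between them. Si7 bears three methyl groups. Both structures are drawn neutral, with no formal charge on any atom.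

The product is an imidate, and what is new in it is the Si7-O6 bond and the N8-C3 double bond. N8 now bears the isobutyl group and no silicon, O6 bears the trimethylsilyl group, and C3 keeps its hydrogen. The drawing places the isobutyl group and O6 on opposite sides of the N8-C3 double bond.

Both barriers count from the reactant at its lowest located minimum, at B3LYP-D3(BJ)/def2-SVP in the gas phase, with geometries and harmonic frequencies of that level; in this class one molecule passes through the saddle point. Vibrations keep half a quantum each even at absolute zero: the zero-point energy; its change on the way to the saddle point goes into the barrier. A correction of -0.6 kcal/mol leads from 22.0 kcal/mol in electronic energy to 21.4 kcal/mol with zero-point energy. 104 reactions counted for the class: a median correction of -0.5 kcal/mol, four in five between -0.8 kcal/mol and -0.3 kcal/mol. What to try on a further reaction of the class: take off 0.5 kcal/mol, allow a margin of 0.3 kcal/mol; at least four cases in five stayed inside that. Here: 22.0 kcal/mol less 0.5 kcal/mol leaves 21.5 kcal/mol, against 21.4 kcal/mol computed: 0.1 kcal/mol apart, inside the margin.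

How often such an estimate holds was counted on some computed cases of the class; for further cases it may hold less often.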